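`COc1ccccc1[C:1](C)(C)[C:9](=[O:2])[N-:8][Cl:4]`

C1-N8 has to form, while C1-C9 and N8-Cl4 have to break. A careful reader grants the drawing and nothing beyond it: `COc1ccccc1[C:1](C)(C)[C:9](=[O:2])[N-:8][Cl:4]>>COc1ccccc1[C:1](C)(C)[N:8]=[C:9]=[O:2].[Cl-:4]`. The step drawn here, read from left to right, is a Hofmann rearrangement of an N-haloamide anion to an isocyanate and a halide ion.

On the left, C1 carries two methyl groups and a benzene ring with a methoxy group on the ring carbon next to the point of attachment, and its fourth bond goes to C9. C9 is double-bonded to O2 and single-bonded to N8. N8 bears Cl4 and the formal negative charge. On the right, C1 still carries its two methyl groups and its ring, but its fourth bond goes to N8. C9 now sits between N8 and O2, and C9-N8 rises to a double bond. Cl4 stands apart as an anion. Those are the facts of the drawing; it says nothing about when each bond moves or what any of it costs.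

Before any figure is trusted, its basis has to be on the table. The setting, unless another is named: electronic energy, B3LYP-D3(BJ)/ma-def2-SVP (with p functions on hydrogen), a conductor-like polarizable continuum model of water, with a barrier measured from the minimum at the reactant end of the path; the geometries were optimised in that medium too. For the bonds, the bond orders are of Wiberg's kind, in the IAO basis.

Where does the transition state lie? The transition state lies at 30% of the stretch of the path in which the bonds change. How high does the energy stand there? The calculation gives a barrier that comes to 13.4 kcal/mol in electronic energy above the minimum at the reactant end of the path at B3LYP-D3(BJ)/ma-def2-SVP (with p functions on hydrogen) in a conductor-like polarizable continuum model of water, and beside it stands a barrier that comes to 22.4 kcal/mol in electronic energy above the minimum at the reactant end of the path at ωB97M-V/def2-TZVP//B3LYP-D3(BJ)/ma-def2-SVP (with p functions on hydrogen) in a conductor-like polarizable continuum model of water.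

And the atoms at that point: how long and how strong are C1-N8, C1-C9 and N8-Cl4? 30% of the way along the stretch of the path in which the bonds change, the electronic energy at B3LYP-D3(BJ)/ma-def2-SVP (with p functions on hydrogen) in a conductor-like polarizable continuum model of water lies 13.4 kcal/mol above the minimum at the reactant end of the path; C1-N8 measures 2.25 Å (bond order 0.20), C1-C9 measures 1.85 Å (0.50), N8-Cl4 measures 2.36 Å (0.37). How far have C1-N8, C1-C9 and N8-Cl4 come at the transition state? Judged by how far the bond changes have come at the transition state, 41% on average (under 40% early, over 60% late), the transition state is central; the per cent of the stretch says where it lies on the way, which is another measure.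

The path runs in one stage. Do C1-N8, C1-C9 and N8-Cl4 change together or one after the other? Along the path N8-Cl4 changes before C1-N8, and along the path C1-N8 lags behind C1-C9.

Where do C1-N8, C1-C9 and N8-Cl4 stand towards the close of the stretch? 98% of the way along the stretch of the path in which the bonds change, the electronic energy at B3LYP-D3(BJ)/ma-def2-SVP (with p functions on hydrogen) in a conductor-like polarizable continuum model of water lies 29.9 kcal/mol below the minimum at the reactant end of the path; C1-N8 measures 1.54 Å (bond order 0.83), C1-C9 measures 2.22 Å (0.05), N8-Cl4 measures 3.13 Å (0.01). At 98% of that stretch the path is not yet at its end: the energy there lies 19.2 kcal/mol above the minimum at the product end of the path. The reaction as a whole carries a reaction energy that comes to -49.1 kcal/mol in electronic energy between the minima at the two ends of the path at B3LYP-D3(BJ)/ma-def2-SVP (with p functions on hydrogen) in a conductor-like polarizable continuum model of water. With the geometries unchanged, a better level, ωB97M-V/def2-TZVP, gives this step a reaction energy of -42.0 kcal/mol.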